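`[O:5]([C@@H:1]1[O:10][CH2:6][C@H:8]([C@H:2]([OH:3])[C@H:4]1[O:7]C)[OH:9])c1cc2c(cccc2)cc1`

This molecule carries a saturated ring closed by O10 and a naphthalene unit of fused aromatic rings, and O5 joins them, bonded to C1 on the saturated ring and to an aromatic carbon on the other side. Here it is: `[O:5]([C@@H:1]1[O:10][CH2:6][C@H:8]([C@H:2]([OH:3])[C@H:4]1[O:7]C)[OH:9])c1cc2c(cccc2)cc1`. The source of both energies and geometries is OrbMol v2, which is a neural network potential. How much energy does this ring need to move out of its resting shape? No bond forms or breaks: this is a tetrahydropyran ring passing out of its chair. The moving part is C4-C1-O10-C6-C8-C2, the whole saturated ring, with a methoxy group attached through O7 on C4 and hydroxyl groups at O3 on C2 and O9 on C8. In the chair, O7 on C4 is equatorial, O5 on C1 is equatorial, O9 on C8 is equatorial and O3 on C2 is equatorial. The two minima are a chair and a boat-like form.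

A forecaster looked only at the drawing and took the starting chair as the comfortable form of this ring, with no crowding and a weak chain of contacts running through O3, O9 and O7. Leaving it, the forecaster reasoned, forced torsions into eclipsing along C4-C2 and C2-C8, while O10 softened this a little, leaving the climb just under that of plain cyclohexane. The neighbouring oxygens still had to pass through unfavourable gauche and eclipsed arrangements, and the contact chain was lost on the way up with nothing yet to replace it, which pushed the estimate upward. The end point was pictured as a twist-boat with mixed substituent positions. There, the forecaster thought, O5 swinging toward a pseudo-axial place at C1 won back some energy through its interaction with O10, and a new hydrogen bond across the ring from O9 or O3 offset more of the cost. The naphthyl group was taken to stay turned away and add little.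

The potential approximates ωB97M-V in def2-TZVPD. The total pucker of the ring moves from 0.58 Å through 0.55 Å at the saddle to 0.75 Å. Numbers mean gas-phase electronic energy, measured from the first minimum. The computation yields a barrier of 6.6 kcal/mol. One initial conformer stands behind the barrier. The guess of 10.0 kcal/mol for the barrier came out 3.4 kcal/mol too high. The second minimum sits 2.0 kcal/mol above the first. For the end minus the start the forecast came to 5.8 kcal/mol, 3.8 kcal/mol too high. The same saddle point gives a barrier of 4.6 kcal/mol for the way back. The step ends short of the inverted chair, which was not calculated.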